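When allyl azide adds to these seven alkynes, what changes from one member to the next along with the barrier?

One position varies, and seven groups are tried there: trifluoromethyl, 3-furyl, trifluoromethoxy, methoxycarbonyloxy, oxazol-2-yl, ethoxy and methoxymethyl. Each alkyne has a hydrogen on one end and a methylene on the other, and the group that is tried sits on that methylene. Take the trifluoromethyl member as drawn: `C=CC[N:2]=[N+:1]=[N-:7].FC(F)(F)C[C:9]#[CH:4]>>C=CC[n:2]1[n:1][n:7][cH:4][c:9]1CC(F)(F)F`. The azide `C=CCN=[N+]=[N-]` is the same in all seven. The alkyne `C#CCC(F)(F)F` is what changes: the methoxymethyl member has `C#CCCOC` in its place, and the ethoxy member has `C#CCOCC`.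

Now follow the labels. N2 carries the allyl group, N1 is the middle nitrogen, and N7 is the free end of the azide. C9 is the alkyne carbon that bears the methylene, and C4 is the one that bears hydrogen. Two bonds form, N2-C9 and N7-C4, and they close a five-membered ring of three nitrogens and two carbons, drawn here as `C=CC[n:2]1[n:1][n:7][cH:4][c:9]1CC(F)(F)F`. Read the product closely: the allyl group on N2 and the varied chain on C9 stand on neighbouring ring atoms, and C4 keeps its hydrogen. The same two bonds form in every member.

What differs, then, lies outside the new ring, with the methylene between the varied group and C9. Sort the groups as drawn. In the trifluoromethoxy, methoxycarbonyloxy and ethoxy members, an oxygen is bonded to the methylene. In the trifluoromethyl, 3-furyl, oxazol-2-yl and methoxymethyl members, a carbon is. The 3-furyl and oxazol-2-yl members bring a ring of their own, the one with an oxygen alone and the other with an oxygen and a nitrogen. In the methoxymethyl member, a second methylene stands between the oxygen and the one on the alkyne.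

Which quantity moves along with the barrier across these groups? Try the energy between the two sides of the reaction. One convention comes before any number: unless something else is named, barriers are counted from the separated molecules and given in electronic energy, in the gas phase, at ωB97M-V/def2-TZVP//B3LYP-D3(BJ)/def2-SVP.

For the trifluoromethyl group the calculation gives a reaction energy of -76.4 kcal/mol in electronic energy between the separate, relaxed molecules of the two sides at ωB97M-V/def2-TZVP//B3LYP-D3(BJ)/def2-SVP in the gas phase for the trifluoromethyl member. Beside it stands a reaction energy of -77.3 kcal/mol in electronic energy between the separate, relaxed molecules of the two sides at ωB97M-V/def2-TZVP//B3LYP-D3(BJ)/def2-SVP in the gas phase for the 3-furyl member. With an oxygen on the methylene, the trifluoromethoxy group comes out with a reaction energy of -78.4 kcal/mol in electronic energy between the separate, relaxed molecules of the two sides at ωB97M-V/def2-TZVP//B3LYP-D3(BJ)/def2-SVP in the gas phase for the trifluoromethoxy member. The methoxycarbonyloxy group has a reaction energy of -79.2 kcal/mol in electronic energy between the separate, relaxed molecules of the two sides at ωB97M-V/def2-TZVP//B3LYP-D3(BJ)/def2-SVP in the gas phase for the methoxycarbonyloxy member. Back among the rings, the oxazol-2-yl group shows a reaction energy of -78.1 kcal/mol in electronic energy between the separate, relaxed molecules of the two sides at ωB97M-V/def2-TZVP//B3LYP-D3(BJ)/def2-SVP in the gas phase for the oxazol-2-yl member. The ethoxy group has a reaction energy of -77.9 kcal/mol in electronic energy between the separate, relaxed molecules of the two sides at ωB97M-V/def2-TZVP//B3LYP-D3(BJ)/def2-SVP in the gas phase for the ethoxy member. The methoxymethyl group, with its second methylene, has a reaction energy of -74.9 kcal/mol in electronic energy between the separate, relaxed molecules of the two sides at ωB97M-V/def2-TZVP//B3LYP-D3(BJ)/def2-SVP in the gas phase for the methoxymethyl member.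

With those seven values in view, look at the barriers beside them. Across the series the barrier in electronic energy above the separated molecules at ωB97M-V/def2-TZVP//B3LYP-D3(BJ)/def2-SVP in the gas phase goes up as the reaction energy in electronic energy between the separate, relaxed molecules of the two sides at ωB97M-V/def2-TZVP//B3LYP-D3(BJ)/def2-SVP in the gas phase goes up. Put on a graph, a line through the 7 members gives the barrier in electronic energy above the separated molecules at ωB97M-V/def2-TZVP//B3LYP-D3(BJ)/def2-SVP in the gas phase a slope of 0.9 kcal/mol per kcal/mol against the reaction energy in electronic energy between the separate, relaxed molecules of the two sides at ωB97M-V/def2-TZVP//B3LYP-D3(BJ)/def2-SVP in the gas phase, with r squared 0.94 and a scatter of 0.3 kcal/mol.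

How well does such a line do on a member left out of it? The test member here is the methoxymethyl member. A line against the reaction energy in electronic energy between the separate, relaxed molecules of the two sides at ωB97M-V/def2-TZVP//B3LYP-D3(BJ)/def2-SVP in the gas phase that was fitted without the methoxymethyl member puts the barrier in electronic energy above the separated molecules at ωB97M-V/def2-TZVP//B3LYP-D3(BJ)/def2-SVP in the gas phase of that member at 19.6 kcal/mol, which came out 0.2 kcal/mol too low.

Now the barriers themselves, in pairs. The barrier in electronic energy above the separated molecules at ωB97M-V/def2-TZVP//B3LYP-D3(BJ)/def2-SVP in the gas phase for the trifluoromethyl member, 18.3 kcal/mol, and that for the 3-furyl member, 17.7 kcal/mol, are about the same. Among the groups with an oxygen on the methylene, the barrier in electronic energy above the separated molecules at ωB97M-V/def2-TZVP//B3LYP-D3(BJ)/def2-SVP in the gas phase for the trifluoromethoxy member, 16.0 kcal/mol, and that for the methoxycarbonyloxy member, 16.2 kcal/mol, are about the same. The next pair mixes the two sorts: the barrier in electronic energy above the separated molecules at ωB97M-V/def2-TZVP//B3LYP-D3(BJ)/def2-SVP in the gas phase for the oxazol-2-yl member, 16.5 kcal/mol, and that for the ethoxy member, 17.3 kcal/mol, are about the same. That leaves the test member: the highest barrier in electronic energy above the separated molecules at ωB97M-V/def2-TZVP//B3LYP-D3(BJ)/def2-SVP in the gas phase in the series is 19.8 kcal/mol, for the methoxymethyl member. These seven values lie within a range of 3.8 kcal/mol between the lowest and the highest value of the barrier in electronic energy above the separated molecules at ωB97M-V/def2-TZVP//B3LYP-D3(BJ)/def2-SVP in the gas phase in the series.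

One more look, this time at the two new bonds in the structure of the saddle point. The bond orders are of Wiberg's kind, in the IAO basis, at B3LYP-D3(BJ)/def2-SVP. How far has each come? The transition state is early in all seven members. Take one member. N2-C9 has made 20% of its change in bond order at the transition state of the methoxycarbonyloxy member, and N7-C4 has made 24% of its change in bond order. N7-C4 and N2-C9 are about equally far along at the transition state of the methoxycarbonyloxy member. In the same structure, N7-C4 at the transition state of the methoxycarbonyloxy member, 2.11 Å, is shorter than N2-C9, 2.24 Å. The ethoxy member has its own pair: N2-C9 at the transition state of the ethoxy member, 2.18 Å, and N7-C4, 2.19 Å, are about the same.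

Does the reaction energy go along with the barrier here?

Among the seven members, in every pair that differs in both, the lower barrier in electronic energy above the separated molecules at ωB97M-V/def2-TZVP//B3LYP-D3(BJ)/def2-SVP in the gas phase goes with the lower reaction energy between the separate, relaxed molecules of the two sides; in two further pairs the barrier differs though the reaction energy does not.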